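What happens in this step, how high is its barrier, and how long is the new bond at the saddle point: `c1(ccccc1)CN(Cc1c(c2c(ccc(c2)Br)o[c:6]1[CH:2]=[CH2:4])=O)/C=C/C(OC)=O.[CH2:5][N:3](C)C>>o1c2ccc(Br)cc2c(=O)c([c:6]1[CH:2][CH2:4][CH2:5][N:3](C)C)CN(/C=C/C(=O)OC)Cc1ccccc1`?

On seeing the structures, the forecaster thought the two partners should be well matched in polarity. It reasoned that the nitrogen lone pair would donate into the singly occupied orbital at C5, and that this would make the radical strongly nucleophilic. The vinyl group on C6 should behave as an extended, electron-poor acceptor through its conjugation with the ring carbonyl. Attack at the terminal carbon C4 was expected to put the new radical on C2, where it should be delocalised into the ring. The forecaster reasoned that this stabilisation should make the addition strongly exothermic. A strongly exothermic, polarity-matched addition should have an early transition state, with a long forming bond and little distortion of either partner. The forecaster guessed a C4-C5 distance slightly longer than for an unactivated alkene. The electronic barrier should be low for such an early transition state. The free energy barrier should carry an extra cost from soft modes between the partners tightening at the saddle point, and the forecaster thought the loose, early character would partly offset it.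

Now to your question, one picture at a time. As drawn, the step is an attack of a carbon radical at the methylene end of a vinyl arene. In the drawing, C2 and C4 are the vinyl group on C6, and C5 is the radical carbon on N3. C4-C5 is the one bond that forms, no bond breaks, and C4-C2 becomes single. In the product the unpaired electron sits on C2. The bromine on the ring and the ester arm appear unchanged on both sides of the arrow.

Before any energy, here is where the numbers come from. The neural network potential OrbMol v2 yielded the energies and coordinates. One convention applies throughout: barriers start from the two partners' complex, in gas-phase free energy (low modes after Grimme, 1 atm and 298 K).

Your question on height comes next. This step has a barrier of 7.0 kcal/mol. The blind guess of 6.0 kcal/mol for the barrier proved 1.0 kcal/mol too low. The balance of the step is a reaction energy of -16.0 kcal/mol, from start to end of the path. The start is one located arrangement of the partners, in one conformer, which need not be the lowest.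

Now the geometry. The bonds beside the new one are C4-C2, C2-C6 and N3-C5. The calculation returns C4-C2 measuring 1.33 Å at the path's reactant end, C2-C6 measuring 1.47 Å at the path's start and N3-C5 measuring 1.38 Å at the start of the path. Set beside these are C4-C2 measuring 1.35 Å at the saddle, C2-C6 measuring 1.44 Å at the saddle and N3-C5 measuring 1.35 Å in the transition structure. The third picture holds C4-C2 measuring 1.48 Å in the path's last minimum, C2-C6 measuring 1.40 Å at the path's end and N3-C5 measuring 1.45 Å at the path's product end.

That leaves the new bond itself, your final question. The optimised structures show a C4-C5 distance of 1.55 Å at the product end, set beside C4-C5 of length 2.47 Å at the transition state. The forecast of 2.40 Å for C4-C5 came out 0.07 Å too short. The potential imitates ωB97M-V/def2-TZVPD.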